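`O=[C:1]1[C@@H:3]2[C:7](C(F)(F)F)=[CH:8][C@H:4]([O:6]1)[C:9](C(F)(F)F)=[CH:11]2>>O=[C:1]=[O:6].FC(F)(F)[c:7]1[cH:3][cH:11][c:9](C(F)(F)F)[cH:4][cH:8]1`

`CS[C:9]1=[CH:11][C@@H:3]2[C:1](=O)[O:6][C@H:4]1[CH:8]=[C:7]2C(F)(F)F>>O=[C:1]=[O:6].CS[c:9]1[cH:4][cH:8][c:7](C(F)(F)F)[cH:3][cH:11]1`

Each of the two reactions drawn here, read from left to right, is a retro-Diels-Alder loss of carbon dioxide from the bicyclic adduct of a 2-pyrone and an alkyne.

Same in both reactions: the skeleton, the labels and the bonds that change. Each reactant is a bicycle, a six-membered carbon ring spanned by a cyclic ester bridge. C3 and C4 are the bridgeheads. The ester bridge runs from C3 through the carbonyl carbon C1 to O6 and on to C4. The two other bridges are the double bonds C7-C8 and C9-C11, with C7 and C11 bonded to C3, and C8 and C9 bonded to C4. C7 carries a trifluoromethyl group in both reactions.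

Two bonds break, C3-C1 and C4-O6, and no new bond forms as drawn. O6-C1 rises to a double bond. C1, its carbonyl oxygen and O6 make up carbon dioxide, one product of both reactions. C3, C4, C7, C8, C9 and C11 make up the benzene ring of the other product.

The one change is the group on C9: a trifluoromethyl group in the trifluoromethyl member, a methylthio group, bonded through sulfur, in the methylthio member. C9 is bonded directly to C4, so this group sits next to an atom whose bond breaks, and C9 itself has no breaking bond. The trifluoromethyl member gives a benzene with trifluoromethyl groups on the opposite ring positions C7 and C9. The methylthio member gives a benzene with trifluoromethyl on C7 and methylthio opposite it on C9.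

Each structure is the one optimised at B3LYP-D3(BJ)/def2-SVP, whatever the level of its energy; a barrier means, for both members, the height above the reactant at its lowest located minimum; two barriers that lie 1.0 kcal/mol or less apart count as too close to call; the numbers compared are electronic energies in the gas phase.

The barriers at B3LYP/def2-SVP are 16.4 kcal/mol for the trifluoromethyl member and 18.1 kcal/mol for the methylthio member; the trifluoromethyl member's is the lower by 1.7 kcal/mol.

The trifluoromethyl member's barrier stands at 16.1 kcal/mol and the methylthio member's at 17.8 kcal/mol at B3LYP-D3(BJ)/def2-SVP; the gap is 1.7 kcal/mol, and the lower barrier is the trifluoromethyl member's.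

The barriers move by -0.3 kcal/mol for the trifluoromethyl member and by -0.3 kcal/mol for the methylthio member between B3LYP/def2-SVP and B3LYP-D3(BJ)/def2-SVP; the gap, the methylthio member's barrier less the trifluoromethyl member's, stays at +1.7 kcal/mol: unchanged to the tenth.

For the 329 pairs counted in this class, which 247 reactions make up, the same change of level moves a barrier by 0.3 kcal/mol in the median and a pair's gap by 0.1 kcal/mol, sizes without sign; eight of ten gaps move by 0.3 kcal/mol or less; where the gap is called at B3LYP/def2-SVP, in 126 pairs, the order holds at B3LYP-D3(BJ)/def2-SVP in 116, turns in none and is too close to call in 10; this pair is among those counted.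

Where a further pair of the class comes in, the gap at B3LYP/def2-SVP carries over to B3LYP-D3(BJ)/def2-SVP as it is, within 0.3 kcal/mol in eight cases of ten; a single barrier is another matter: its median move, 0.3 kcal/mol, is at least twice the gap's, 0.1 kcal/mol; the 0.3 kcal/mol comes from the spread of the gaps' moves and says nothing of the error of either level.

With 0.0 kcal/mol, the move of this pair's gap lies within the allowance of 0.3 kcal/mol; the pair's order holds: the trifluoromethyl member has the lower barrier at B3LYP/def2-SVP and at B3LYP-D3(BJ)/def2-SVP.

How often such an estimate holds was counted on some computed cases of the class; for further cases it may hold less often.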